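`C[C:8](c1ccc([N+](=O)[O-])cc1)=[O+:2][BH3-:3]`

A methyl group and a para-nitrophenyl group sit on C8 in `C[C:8](c1ccc([N+](=O)[O-])cc1)=[O+:2][BH3-:3]>>C[C@@H:8](c1ccc([N+](=O)[O-])cc1)[O:2][BH2:3]`.

As drawn, from left to right, this step is a hydride shift from boron to carbon in the Lewis adduct of a borane and a carbonyl compound.

What stands on the left? It is `[BH3-:3][O+:2]=[C:8](C)c1ccc([N+](=O)[O-])cc1`, a ketone whose carbonyl oxygen O2 is bonded to the boron atom B3 of a borane. C8 is double-bonded to O2, and O2 carries a formal positive charge. B3 carries a formal negative charge and holds three hydrogens, H3 among them.

What stands on the right? It is `[BH2:3][O:2][C@@H:8](C)c1ccc([N+](=O)[O-])cc1`, in which O2 is joined by single bonds to C8 and to B3. O2 and B3 carry no formal charge on this side, and B3 holds two hydrogens.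

Which bonds are new, and which are gone? H3-C8 forms and B3-H3 breaks. C8-O2 drops to a single bond.

Where does H3 stand on each side? B3 and C8 share the neighbour O2 in both drawings; H3 is bonded to B3 on the left and to C8 on the right.

What does the new bond make of C8? With H3 on it, C8 bears four different groups, and the product is drawn with one configuration at that centre.

Both reaction energies are taken between the reactant and the product, each at its lowest located minimum, the reactant side's energy being taken off the product side's; the class is one in which one molecule becomes another; energies, geometries and harmonic frequencies alike come from B3LYP-D3(BJ)/def2-SVP, gas phase.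

This step's reaction energy: -31.8 kcal/mol in electronic energy, -29.4 kcal/mol with zero-point energy; the correction is +2.4 kcal/mol.

With the count of molecules unchanged no vibration is won from free motion or lost to it; each vibration holds zero-point energy even at absolute zero, and the correction comes from how stiff the vibrations are on either side.

Across all classes, over 14,077 computed steps in which one molecule becomes another (none larger than 26 non-hydrogen atoms), the median of the corrections is 0.0 kcal/mol and four in five fall between -0.9 kcal/mol and +1.8 kcal/mol; where no class is known, nothing is added to the electronic reaction energy; keep a margin of 1.8 kcal/mol.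

For the 253 steps counted in this class alone the correction has a median of +2.6 kcal/mol and spans +2.1 kcal/mol to +2.8 kcal/mol in four cases of five; this step's own correction lies inside that range.

With the class known, add 2.6 kcal/mol to a further step's electronic reaction energy to get the one with zero-point energy, with a margin of 0.5 kcal/mol, as far as that range reaches from the median; it is the correction's spread that the margin measures: how accurate the reaction energy is at this level is another matter.

Here the rule by the count of molecules leaves -31.8 kcal/mol as it stands, and the calculation gives -29.4 kcal/mol: a gap of 2.4 kcal/mol, outside that rule's margin of 1.8 kcal/mol.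

The class's rule on this step: -31.8 kcal/mol plus 2.6 kcal/mol gives -29.2 kcal/mol, 0.2 kcal/mol from the computed -29.4 kcal/mol, inside the class's margin of 0.5 kcal/mol; here the class's rule comes nearer.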